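Trust nothing yet, and begin at the reactant end of the path, where no bond has started to change. The claim to test, as drawn, is this: `CC(C)[C:5]#[N+:8][CH2-:2].CN(C)C(=O)[C:7]#[N:1]>>CC(C)[C:5]1=[N:8][CH2:2][N:1]=[C:7]1C(=O)N(C)C`. On the left stand two separate molecules. One, `[CH2-:2][N+:8]#[C:5]C(C)C`, has an isopropyl group on C5, a triple bond from C5 to N8, and a single bond from N8 to the methylene carbon C2. Its formal charges are plus on N8 and minus on C2. The other, `CN(C)C(=O)[C:7]#[N:1]`, has a triple bond between C7 and N1, and C7 also carries the dimethylamide group. On the right stands `CC(C)[C:5]1=[N:8][CH2:2][N:1]=[C:7]1C(=O)N(C)C`, which has a five-membered ring and no formal charges. Walk round that ring by label: C5, N8, C2, N1, C7, and back to C5. In the ring, C2 stands between N8 and N1, and C7 stands between C5 and N1. C5 keeps its isopropyl group and C7 its dimethylamide group.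

The step drawn here, read from left to right, is a 1,3-dipolar cycloaddition of a nitrile ylide to a cyano group.

Two bonds form, C5-C7 and C2-N1, each between atoms of different molecules. C7-N1 and C5-N8 are each drawn triple on the left and double on the right. No atom enters or leaves: both sides of the arrow hold the same atoms. Those are the drawn facts; everything from here on is the calculation's to prove.

Before any number is believed, its terms need fixing: unless the sentence names something else, read every energy as electronic energy at B3LYP-D3(BJ)/def2-SVP in the gas phase and every barrier as measured from the complex of the two partners. Likewise, the charges are IAO charges and the bond orders are of Wiberg's kind, in the IAO basis.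

Now the atoms that have to meet: how far apart are C5 and C7, and how far apart are C2 and N1? 25% of the way along the stretch of the path in which the bonds change, the electronic energy at B3LYP-D3(BJ)/def2-SVP in the gas phase lies 7.0 kcal/mol above the complex of the two partners; C5-C7 measures 2.39 Å (bond order 0.16), C2-N1 measures 2.83 Å (0.09).

Where does the transition state lie? 38% of the stretch of the path in which the bonds change lies before the transition state.

And how high does it stand? The calculation finds a barrier of 7.5 kcal/mol above the complex of the two partners, in electronic energy at B3LYP-D3(BJ)/def2-SVP in the gas phase. A sceptic wants a second opinion, and beside that figure stands a barrier of 9.3 kcal/mol above the complex of the two partners, in electronic energy at ωB97M-V/def2-TZVP//B3LYP-D3(BJ)/def2-SVP in the gas phase.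

How far along are the two forming bonds at that point? Early or late is judged here by the bond orders: on average the two forming bonds have come 20% of their way at the transition state (early under 40%, late over 60%), which makes it early; the place on the way, in per cent of the stretch, is a second measure. Along the path the bonds change in one stage.

Past the transition state, what do C5-C7 and C2-N1 measure? 74% of the way along the stretch of the path in which the bonds change, the electronic energy at B3LYP-D3(BJ)/def2-SVP in the gas phase lies 10.5 kcal/mol below the complex of the two partners; C5-C7 measures 1.73 Å (bond order 0.80), C2-N1 measures 2.12 Å (0.60). The path goes on beyond the point at 74% of that stretch: the energy there is still 46.0 kcal/mol above the minimum at the product end of the path. The step has a reaction energy of -56.5 kcal/mol between the minima at the two ends of the path, in electronic energy at B3LYP-D3(BJ)/def2-SVP in the gas phase.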